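Notes to self on the aminocyclopropane opening. On seeing the structures, the forecaster thought of a ring opening joined to a shift of the methylamino group from one carbon to another.

What the drawings say. The reactant `C=C[C:7]1([NH:9]C)[CH2:1][CH:4]1N` has a three-membered carbon ring made of C7, C1 and C4. C7 carries the vinyl group and the methylamino nitrogen N9. C4 carries the primary amino group. C1 is the plain methylene corner. The product is `C=C[C:7](=[CH2:1])[CH:4](N)[NH:9]C`. On the way there C4-C1 breaks, N9-C7 breaks, and C4-N9 forms. C7-C1 rises to a double bond, so C1 ends as a methylene end next to the vinyl group, and C4 ends with two nitrogens on it. The reacting atoms C4, C1, C7 and N9 make up a ring of four atoms at the saddle point.

Now the forecast, which was made from the structures alone. The forecaster reasoned that the amino group on C4 would support positive charge on that carbon as the ring bond stretches. It reasoned that N9 would then act as the nucleophilic partner closing onto C4. The vinyl group was expected to spread out electron density gathering on C7 as the nitrogen leaves, but that premise was mistaken: a leaving nitrogen takes the bonding pair with it, and the opening allyl unit bears charge at its ends, not on this middle carbon. The forecaster judged that a shift of this kind would still be demanding, since a ring bond and a carbon-nitrogen bond both have to go in the same step. Release of the small ring and the new diene were expected to help the barrier somewhat, but the forecaster thought that such shifts would stay above ordinary pericyclic barriers. On geometry, the forecaster argued that the ring bond should be stretched a long way, since the allyl-type delocalisation would need the ring opened. The leaving carbon-nitrogen bond was expected to be roughly midway through its breaking. With every change partly advanced and, on its mistaken view of the vinyl group, substituents balancing charge at both ends, the forecaster concluded that the transition state should lie about midway between reactant and product.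

On to the computed geometry, one bond at a time. The ring bond starts with C4-C1 at 1.52 Å at the reactant end of the path, and the optimised saddle point has C4-C1 at 2.37 Å at the transition state. The forecast of 2.15 Å for C4-C1 was 0.22 Å too short.

The next bond to look at is the one to the leaving nitrogen. It begins with N9-C7 at 1.45 Å at the reactant end of the path and reaches N9-C7 at 1.72 Å at the transition state. For this distance, the forecast of 2.05 Å for N9-C7 was 0.33 Å too long.

The new bond shows C4-N9 at 2.13 Å, on its way to C4-N9 at 1.47 Å at the product end of the path.

How far has each bond come? A convention to remember here: charges are IAO charges and bond orders are Wiberg bond orders in the IAO basis. In these terms, C4-C1 has covered 86% of the way to its product bond order at the transition state. For the leaving nitrogen, N9-C7 has covered 43% of the way to its product bond order, and for the new bond, C4-N9 has covered 31% of the way to its product bond order. The bond inside the old ring that stays has a C7-C1 bond order of 1.27. As a direct comparison of the two breaking bonds, the bond order of C4-C1 at the transition state, 0.13, is smaller than that of N9-C7, 0.58. On the sequence, along the path N9-C7 lags behind C4-C1, and along the path C4-N9 lags behind C4-C1. The path runs in one stage. The calculation also assigns a synchronicity of 0.69 at the transition state. Over the set, the three forming and breaking bonds have made 53% of their change in bond order on average at the transition state. Where the saddle point lies along the way: the blind forecast that the transition state would be central holds: this is a central transition state.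

Charges, reactant beside saddle point for the same atom. C1 goes from -0.31 e on C1 at the reactant end of the path to -0.57 e on C1 at the transition state. N9 has -0.39 e on N9 at the reactant end of the path and then -0.47 e on N9 at the transition state.

Energies come at the end. Convention once: unless something else is named, an energy here is an electronic energy at B3LYP-D3(BJ)/def2-SVP in the gas phase, and a barrier is counted from the minimum at the reactant end of the path. Between the two ends the calculation finds a -6.1 kcal/mol reaction energy in electronic energy between the minima at the two ends of the path at B3LYP-D3(BJ)/def2-SVP in the gas phase. The climb to the saddle point comes out as a 63.8 kcal/mol barrier in electronic energy above the minimum at the reactant end of the path at B3LYP-D3(BJ)/def2-SVP in the gas phase. The blind forecast of 38.0 kcal/mol for the barrier in electronic energy above the minimum at the reactant end of the path at B3LYP-D3(BJ)/def2-SVP in the gas phase was 25.8 kcal/mol too low.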